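Student: If a paper quotes a barrier for this ring closure, how far does the number depend on the level it was taken at?

Tutor: Let us begin with the molecule, `Cl/[CH:3]=[CH:6]/COC/[CH:7]=[CH:1]/[CH:5]=[CH2:2]`. It is one chain. At one end sits a diene, C7, C1, C5 and C2, with C2 as an unsubstituted methylene end. At the other end sits an alkene, C3 and C6, and C3 carries the chlorine. Between C7 and C6 runs a tether of a methylene group, an oxygen and another methylene group, so diene and alkene belong to the same molecule.

Now read the product, `Cl[C@H:3]1[CH2:2][CH:5]=[CH:1][C@@H:7]2COC[C@@H:6]21`. C2-C3 is a new bond, and C7-C6 is a new bond. C5-C1 rises to a double bond. C2-C5 drops to a single bond, C1-C7 drops to a single bond, and C3-C6 drops to a single bond. Two rings are drawn in the product, a carbon ring of six atoms and an oxygen-containing ring of five atoms, and they share C7-C6. The transition state has the cis shape.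

The saddle point and the minima on both sides were optimised at B3LYP-D3(BJ)/def2-SVP. Every other level here is a single point on those structures. Two questions are open. How high is the barrier at each of the levels? By how much does each of them differ from the geometry's own level?

We need a convention for what follows: energies are given in electronic energy at B3LYP-D3(BJ)/def2-SVP in the gas phase, unless something else is named, and a barrier is counted from the reactant at its lowest located minimum.

For the barriers, with the saddle point and the minima on both sides kept as optimised at B3LYP-D3(BJ)/def2-SVP, the barrier in electronic energy above the reactant at its lowest located minimum in the gas phase comes to 23.8 kcal/mol at B3LYP-D3(BJ)/def2-SVP, 30.2 kcal/mol at B3LYP/def2-SVP, 25.8 kcal/mol at M06-2X/6-31G(d) and 27.9 kcal/mol at ωB97X-D/def2-SVP.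

The reaction energies come next, in the same order of levels. The geometry's own level yields a reaction energy in electronic energy between the separate, relaxed molecules of the two sides at B3LYP-D3(BJ)/def2-SVP in the gas phase that comes to -39.6 kcal/mol. Next stands a reaction energy in electronic energy between the separate, relaxed molecules of the two sides at B3LYP/def2-SVP//B3LYP-D3(BJ)/def2-SVP in the gas phase that comes to -34.3 kcal/mol. The third level has a reaction energy in electronic energy between the separate, relaxed molecules of the two sides at M06-2X/6-31G(d)//B3LYP-D3(BJ)/def2-SVP in the gas phase that comes to -45.1 kcal/mol. The fourth has a reaction energy in electronic energy between the separate, relaxed molecules of the two sides at ωB97X-D/def2-SVP//B3LYP-D3(BJ)/def2-SVP in the gas phase that comes to -47.1 kcal/mol.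

Now your question proper, the shifts of the barrier. Set against B3LYP-D3(BJ)/def2-SVP, B3LYP/def2-SVP//B3LYP-D3(BJ)/def2-SVP raises the barrier, counted from the reactant at its lowest located minimum, by 6.4 kcal/mol, both in electronic energy in the gas phase. Set against B3LYP-D3(BJ)/def2-SVP, M06-2X/6-31G(d)//B3LYP-D3(BJ)/def2-SVP raises the barrier, counted from the reactant at its lowest located minimum, by 2.1 kcal/mol, both in electronic energy in the gas phase. Set against B3LYP-D3(BJ)/def2-SVP, ωB97X-D/def2-SVP//B3LYP-D3(BJ)/def2-SVP raises the barrier, counted from the reactant at its lowest located minimum, by 4.2 kcal/mol, both in electronic energy in the gas phase.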